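`C[NH:8][CH:5]=O.N/[CH:6]=[CH:1]\O`

A methyl group and a hydrogen sit on N8, a hydrogen and a carbonyl oxygen on C5, an amino group on C6 and a hydroxyl group on C1, in `C[NH:8][CH:5]=O.N/[CH:6]=[CH:1]\O>>C[NH:8][C@@H:6](N)[C@@H:1](O)[CH:5]=O`. A carbon-carbon bond forms, a carbon-nitrogen bond forms, a carbon-nitrogen bond breaks and a carbon-carbon double bond becomes a single bond: this pattern the step shares with the other members of its class, steps that start from two molecules, all from a public data set, all recomputed alike. Membership goes by the changing bonds and by which of them share an atom, not by what else the molecules bear; the largest member has 10 non-hydrogen atoms. The molecule `C[NH:8][CH:5]=O` is a formamide with a methyl group on its nitrogen, and the bond between N8 and C5 is its amide bond. The molecule `N/[CH:6]=[CH:1]\O` is an alkene of two carbons, C1 and C6, with one hetero group on each end of the double bond. The formamide comes apart at its amide bond, and both pieces of it end up on the alkene. N8-C5 breaks. C5-C1 forms and joins the formyl carbon to the carbon with the hydroxyl group. N8-C6 forms and joins the methylamino nitrogen to the carbon with the amino group. C1-C6 drops to a single bond. At the saddle point N8, C5, C1 and C6 form a ring of four atoms. In `C[NH:8][C@@H:6](N)[C@@H:1](O)[CH:5]=O`, C1 now bears the hydroxyl group, a hydrogen and the formyl group, C6 bears the amino group, a hydrogen and the methylamino group, and C5 is an aldehyde carbon. C1 and C6 are both drawn as stereocentres, and the two molecules have become one open chain. Electronic energies in the gas phase, barriers from the separated molecules; both levels on geometries from B3LYP-D3(BJ)/def2-SVP. Between B3LYP/def2-SVP and B3LYP-D3(BJ)/def2-SVP this step's barrier moves by -6.2 kcal/mol: from 47.0 kcal/mol to 40.8 kcal/mol. Of its class 217 steps are computed alike: for them that move has a median of -7.1 kcal/mol, and eight of ten lie between -9.3 kcal/mol and -5.9 kcal/mol: this step lies inside that span. An estimate for a next step of the class computed alike: its barrier at B3LYP/def2-SVP and the class's median on top, 2.2 kcal/mol either way, for the barrier at B3LYP-D3(BJ)/def2-SVP; eight of ten or more of the counted steps bear that out. Taken as it is, this step's barrier at B3LYP/def2-SVP misses the one at B3LYP-D3(BJ)/def2-SVP by 6.2 kcal/mol; the class's median added gives a sum of 39.9 kcal/mol, 0.9 kcal/mol away: within the allowance. This step is itself among the 217 steps counted.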